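`COC(=O)C[C:9]#[N+:3][S-:5].CCS[CH:6]=[CH2:2]>>CCS[C@@H:6]1[C:9](CC(=O)OC)=[N:3][S:5][CH2:2]1`

`CCC[C:9]#[N+:3][S-:5].CCS[CH:6]=[CH2:2]>>CCC[C:9]1=[N:3][S:5][CH2:2][C@@H:6]1SCC`

One class holds both reactions shown: taken from left to right as drawn, either one is a 1,3-dipolar cycloaddition of a nitrile sulfide to an alkene.

One change separates the two: the group on C9 is a (methoxycarbonyl)methyl chain in the (methoxycarbonyl)methyl member and a propyl chain in the propyl member. On the left-hand side and on the right-hand side alike, this group sits directly on C9, an atom whose bonds change. In the (methoxycarbonyl)methyl member, a methylene carbon stands on C9 and the ester group stands on that methylene, one atom further off.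

Left-hand side of both members: the nitrile sulfide, with C9 triply bonded to N3, a formal plus charge on N3 and a formal minus charge on S5, and the alkene, with C6 double bonded to C2 and an ethylthio group on C6. Right-hand side: one neutral five-membered ring with a sulfur and a nitrogen as neighbours. Going round the ring, the atoms are C9, N3, S5, C2 and C6. The new bonds are C9-C6 and S5-C2. C6-C2 drops to a single bond, and C9-N3 is drawn double on the right-hand side. No connection between two atoms is gone.

The four reaction energies are electronic energies, computed for the gas phase; lower means more negative or less positive, and a lower member is named only where the two differ by more than 1.0 kcal/mol; structures are not part of the comparison: reactants and products are those optimised at B3LYP-D3(BJ)/def2-SVP for both levels; a reaction energy is, for both members, the difference between the separate, relaxed molecules of the two sides, left-hand side subtracted from right-hand side.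

The (methoxycarbonyl)methyl member has a reaction energy of -48.8 kcal/mol at B3LYP-D3(BJ)/def2-SVP, the propyl member one of -44.0 kcal/mol: a difference of 4.8 kcal/mol, and the (methoxycarbonyl)methyl member lies lower.

At ωB97M-V/def2-TZVP, -54.7 kcal/mol is computed as the reaction energy of the (methoxycarbonyl)methyl member, -49.2 kcal/mol as that of the propyl member; the two differ by 5.5 kcal/mol, with the (methoxycarbonyl)methyl member the lower.

The difference, the propyl member's reaction energy less the (methoxycarbonyl)methyl member's, is what a formal exchange would cost or give: the propyl member's reaction forwards together with the (methoxycarbonyl)methyl member's backwards.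

As the level changes, the (methoxycarbonyl)methyl member's reaction energy shifts by -5.9 kcal/mol, the propyl member's by -5.2 kcal/mol; that takes the difference from +4.8 kcal/mol to +5.5 kcal/mol: a change of 0.7 kcal/mol.

From 621 reactions of this class 1,131 pairs were formed and counted: one reaction energy shifts by 7.4 kcal/mol and a pair's difference by 0.5 kcal/mol (median sizes); in eight pairs out of ten the difference changes by 1.1 kcal/mol at most; a lower member can be named at B3LYP-D3(BJ)/def2-SVP in 879 pairs: at ωB97M-V/def2-TZVP the same member is lower in 798, the other in none, and the call is too close in 81; this pair is part of that count.

Given a further pair from this class, estimate the difference at ωB97M-V/def2-TZVP by the one at B3LYP-D3(BJ)/def2-SVP; eight times out of ten the two lie within 1.1 kcal/mol; in 798 of the 879 ranked pairs the lower member stays the same; single reaction energies are shifted at least twice as much, 7.4 kcal/mol against 0.5 kcal/mol in the median; the 1.1 kcal/mol reflects how the differences scatter, not how accurate either level is.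

This pair: a change of 0.7 kcal/mol in the difference, within the 1.1 kcal/mol that covers eight pairs in ten; at B3LYP-D3(BJ)/def2-SVP as at ωB97M-V/def2-TZVP, the lower reaction energy belongs to the (methoxycarbonyl)methyl member.

How often such an estimate holds was counted on some computed cases of the class; for further cases it may hold less often.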